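Student: how do I work out what happens when these two molecules meet, and how high the climb is?

Here is the problem in full. The reaction is `N=[C:6]=[CH2:5].N#C[C:1](=O)[NH2:7]>>[H]/N=[C:6](/[CH2:5][C:1](=O)C#N)[NH2:7]`. How high is the barrier, and which of the two new bonds, C5-C1 or C6-N7, has come further at the transition state? Give the answer in the following convention. Bond orders (Wiberg, IAO basis) and IAO charges are ours, at B3LYP-D3(BJ)/def2-SVP on the geometries of the RGD1 data set. The saddle point and the energies are that set's own: electronic energies at B3LYP-D3/TZVP in the gas phase, each side as the set optimised it, each molecule on its own. The set assigned the saddle point to this reaction with a trained classifier, and it reports no path followed from it at a DFT level.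

Begin with the drawn structures. In the reactant `N=[C:6]=[CH2:5]`, the methylene carbon C5 is doubly bonded to C6, which also carries an imine nitrogen. In `N#C[C:1](=O)[NH2:7]`, the carbonyl carbon C1 holds a cyano group, an oxygen and the amino nitrogen N7. In the product `[H]/N=[C:6](/[CH2:5][C:1](=O)C#N)[NH2:7]`, C5 is bonded to C1 and the amino group sits on C6. So C5-C1 forms, C6-N7 forms, C1-N7 breaks, and C5-C6 drops to a single bond.

What kind of transition state does this give? The reacting atoms C1, C5, C6 and N7 form a ring of four atoms.

How far has each new bond come there? On the bond orders, the bond order of C6-N7 at the transition state, 0.30, is smaller than that of C5-C1, 0.70. In shares of the change, C5-C1 stands at 72% of its change in bond order at the transition state, and C6-N7 stands at 26% of its change in bond order. The optimised saddle point has 1.71 Å for C5-C1 and 2.14 Å for C6-N7 and 1.56 Å for C1-N7.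

How high is the climb? The calculation finds a barrier of 42.4 kcal/mol above the separate reactants. What does the product side look like in energy? Computed for the step is a -20.0 kcal/mol reaction energy. The way back has a reverse barrier of 62.4 kcal/mol above the product.

The answer: a barrier of 42.4 kcal/mol above the separate reactants at B3LYP-D3/TZVP; C5-C1 further along than C6-N7 at the transition state.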